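In `C#[C:6][CH2:8][N:2](C)[C:7](C)=O>>C[N:2]=[CH2:8].C#[C:6][C:7](C)=O`, the bond C7-C6 has to be made, and the bonds C8-C6 and N2-C7 have to be broken. The steps classed with this one are steps that start from one molecule, taken from two public data sets and computed anew; they share one pattern of bonds with it: a carbon-carbon bond forms, a carbon-carbon bond breaks, a carbon-nitrogen bond breaks and a carbon-nitrogen single bond becomes a double bond. The class takes in which changing bonds share an atom and leaves out all else in a structure; in size the members go up to 10 non-hydrogen atoms.

The reactant `C#[C:6][CH2:8][N:2](C)[C:7](C)=O` is a tertiary amide with three carbon substituents on nitrogen N2. One is a methyl group. The second is the acetyl group, attached through its carbonyl carbon C7, which also carries a methyl group and a double bond to oxygen. The third is the propargyl group, attached through the methylene carbon C8; this atom bears two hydrogens and is joined to C6, the inner carbon of a terminal carbon-carbon triple bond. In the reactant the four reacting atoms are linked as an open chain, C6 to C8 to N2 to C7, and at the saddle point they form a ring of four atoms. In the same step C8-N2 rises to a double bond, and the single molecule splits into two products. The imine `[CH2:8]=[N:2]C` is new by that double bond, with N2 now bearing one methyl group and C8 two hydrogens. The alkynyl ketone `C#[C:6][C:7](C)=O` is new by the bond C7-C6: the carbonyl carbon C7 now bears the alkyne carbon C6 in place of N2.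

The two barriers are taken from the minimum at the reactant end of the path; one level serves throughout, B3LYP-D3(BJ)/def2-SVP, for geometries and harmonic frequencies too; free energies are for an ideal gas at 1 atm, 298.15 K; in this class one molecule passes through the saddle point. Three terms lead from the electronic barrier to the free energy of activation: zero-point energy, thermal enthalpy, and minus the temperature times the entropy, each as a change. This step's barrier goes from 86.4 kcal/mol in electronic energy to 83.5 kcal/mol in free energy: by -2.9 kcal/mol. -0.2 kcal/mol is the entropy term by itself: translation and nearly all rotation of the single molecule carry through to the saddle point unchanged. 151 steps of the class are counted: their median correction is -3.0 kcal/mol, and four of five run from -4.1 kcal/mol to -1.5 kcal/mol; this step's correction lies inside that range. To estimate a further step of this class, take 3.0 kcal/mol off its electronic barrier and expect to be within 1.5 kcal/mol, as for at least four in five counted steps. Checked on this step itself: 83.4 kcal/mol from the rule, 83.5 kcal/mol from the calculation, a distance of 0.1 kcal/mol, inside the margin.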